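In the alkene `O=C(OCc1ccccc1)[CH:7]=[CH2:4]` the benzyl ester group sits on C7, and C4 is a bare methylene end. In `[CH:2]#[N+:5][S-:6]` the carbon C2 bears one hydrogen and is bonded to N5, which has a formal positive charge and carries S6 with a formal negative charge. The reaction as drawn is `[CH:2]#[N+:5][S-:6].O=C(OCc1ccccc1)[CH:7]=[CH2:4]>>O=C(OCc1ccccc1)[C@@H:7]1[CH:2]=[N:5][S:6][CH2:4]1`. As drawn, from left to right, this step is a 1,3-dipolar cycloaddition of a nitrile sulfide to an alkene. Two bonds form, C2-C7 and S6-C4, and C7-C4 drops to a single bond. The bond C2-N5 is drawn double in the product. The product ring holds five atoms, namely C7, C2, N5, S6 and C4, and the ester group stays on C7.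

The forecaster reasoned that the ester group would pull electron density out of the alkene and lower its empty orbital. A filled orbital of the nitrile sulfide should then interact strongly with that empty orbital. The forecaster thought the nitrile sulfide highly reactive and the approach easy. The forecaster judged the s-trans path to be among the easiest ones. The forecaster also argued that two new single bonds would replace two pi components. It reasoned that the nitrile sulfide would gain a great deal of stability once its sulfur became a normal divalent sulfur in a ring, and it expected a strongly downhill step.

How high is the saddle point? The level is ωB97M-V/def2-TZVP//B3LYP-D3(BJ)/def2-SVP in the gas phase and the energies are given in electronic energy, unless something else is named; a barrier is counted from the separated molecules. The calculation finds a barrier of 2.6 kcal/mol in electronic energy above the separated molecules at ωB97M-V/def2-TZVP//B3LYP-D3(BJ)/def2-SVP in the gas phase. The blind forecast of 9.0 kcal/mol for the barrier in electronic energy above the separated molecules at ωB97M-V/def2-TZVP//B3LYP-D3(BJ)/def2-SVP in the gas phase was 6.4 kcal/mol too high.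

With zero-point energy the saddle point stands at a barrier of 4.0 kcal/mol in electronic energy with zero-point energy above the separated molecules at ωB97M-V/def2-TZVP//B3LYP-D3(BJ)/def2-SVP in the gas phase. Enthalpy then shows a barrier of 3.1 kcal/mol in enthalpy above the separated molecules at ωB97M-V/def2-TZVP//B3LYP-D3(BJ)/def2-SVP in the gas phase. The free energy comes to a barrier of 15.6 kcal/mol in free energy (harmonic, 1 atm) above the separated molecules at ωB97M-V/def2-TZVP//B3LYP-D3(BJ)/def2-SVP in the gas phase. Low modes treated after Grimme give a barrier of 16.2 kcal/mol in free energy (low modes after Grimme, 1 atm) above the separated molecules at ωB97M-V/def2-TZVP//B3LYP-D3(BJ)/def2-SVP in the gas phase. The standard state of a free energy for molecules in a solvent is a reference concentration on the molar scale, which replaces the reference pressure of a gas. Referred to that state, the harmonic count gives a barrier of 13.7 kcal/mol in free energy (harmonic, 1 M) above the separated molecules at ωB97M-V/def2-TZVP//B3LYP-D3(BJ)/def2-SVP in the gas phase. The Grimme treatment on the same scale gives a barrier of 14.3 kcal/mol in free energy (low modes after Grimme, 1 M) above the separated molecules at ωB97M-V/def2-TZVP//B3LYP-D3(BJ)/def2-SVP in the gas phase.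

The count can also start elsewhere, at the complex that the two partners form. From that zero the step shows a barrier of 11.8 kcal/mol in electronic energy above the complex of the two partners at ωB97M-V/def2-TZVP//B3LYP-D3(BJ)/def2-SVP in the gas phase. The same zero yields a barrier of 13.4 kcal/mol in free energy (low modes after Grimme, 1 atm) above the complex of the two partners at ωB97M-V/def2-TZVP//B3LYP-D3(BJ)/def2-SVP in the gas phase. With the double-zeta geometry level, counted from the complex of the two partners the barrier in electronic energy at B3LYP-D3(BJ)/def2-SVP in the gas phase is 10.8 kcal/mol higher than counted from the separated molecules. The depth of the complex is no sharp number here: in a double-zeta basis close partners borrow each other's basis functions, and that lowers both the complex and the transition state by a few kcal/mol against the separated molecules.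

Now the end of the step. The path shows a -33.8 kcal/mol reaction energy in electronic energy between the minima at the two ends of the path at B3LYP-D3(BJ)/def2-SVP in the gas phase. The same minima show a -42.2 kcal/mol reaction energy in electronic energy between the minima at the two ends of the path at ωB97M-V/def2-TZVP//B3LYP-D3(BJ)/def2-SVP in the gas phase. The two sides have a -52.2 kcal/mol reaction energy in electronic energy between the separate, relaxed molecules of the two sides at ωB97M-V/def2-TZVP//B3LYP-D3(BJ)/def2-SVP in the gas phase. The blind forecast of -50.0 kcal/mol for the reaction energy in electronic energy between the separate, relaxed molecules of the two sides at ωB97M-V/def2-TZVP//B3LYP-D3(BJ)/def2-SVP in the gas phase was 2.2 kcal/mol too high.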